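A: Two bonds change in `CCOC(=O)[C@H]1C(=O)C=C(Nc2ccc(N3CC[N:4](CC)CC3)cc2)C[C@H]1c1ccccc1.Fc1ccc([CH2:3][Br:1])cc1>>CCOC(=O)[C@H]1C(=O)C=C(Nc2ccc(N3CC[N+:4](CC)([CH2:3]c4ccc(F)cc4)CC3)cc2)C[C@H]1c1ccccc1.[Br-:1]`: N4-C3 forms and C3-Br1 breaks.

B: The substrate has three nitrogens. Which one bonds to C3 as drawn?

A: N4, the ring nitrogen that bears the ethyl group. It stands in a six-membered ring with a second nitrogen, and that second nitrogen carries the benzene ring. The third nitrogen bears a hydrogen and links the benzene ring to the other six-membered ring.

B: And the ester, the ketone and the phenyl group?

A: All three stand on that other six-membered ring, and none of them is bonded to N4 or to a neighbour of N4.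

B: What sits on C3?

A: C3 is a methylene carbon, bonded to Br1 and to a benzene ring with fluorine para to it. In the product, N4 bears four carbons and a positive formal charge, and Br1 stands alone as bromide.

B: What do we call this step?

A: As drawn, from left to right, this step is a displacement of halide from an alkyl halide by a tertiary amine.

B: Which lengths do we compare the transition state with?

A: The reference lengths are C3-Br1 measuring 1.96 Å at the reactant end of the path and N4-C3 measuring 1.53 Å at the product end of the path.

B: And what does the transition state itself look like?

A: The optimised structure has N4-C3 at 1.98 Å and C3-Br1 at 2.60 Å at the transition state.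

B: Lengths are one measure. What else describes those two bonds?

A: A second measure comes in here: by bond order is meant the Wiberg bond order from GFN2-xTB, by charge the GFN2-xTB charge, on the potential's geometries. The transition state has an N4-C3 bond order of 0.36 at the transition state and a C3-Br1 bond order of 0.43.

B: Which of the two molecules gives up charge?

A: In the calculation, the substrate has given up charge at the transition state, and the fluorobenzyl bromide has taken up charge at the transition state.

B: Now the energy. What is the convention?

A: For all energies here, the level is OrbMol v2 in the gas phase, the energies are given in electronic energy and a barrier is counted from the complex of the two partners, unless something else is named.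

A: In place of DFT stands OrbMol v2, a neural network potential whose teacher was ωB97M-V/def2-TZVPD; only one starting conformer was followed.

B: How high is the step?

A: The step has a barrier of 28.9 kcal/mol.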